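Read the two drawings first: `CO[C:7]1=[C:5](C)[CH2:2][C:9](=O)[O:3][CH2:8]1` and `CO[C:7]1=[C:5](O[Si](C)(C)C)[CH2:2][C:9](=O)[O:3][CH2:8]1`. Each is a six-membered ring, and each is to split into a diene and carbon dioxide. Both carry a methoxy group on C7. C2-C9 breaks and C8-O3 breaks. C2-C5 rises to a double bond, C7-C8 rises to a double bond, C9-O3 rises to a double bond, and C5-C7 drops to a single bond. The one difference stands on C5: a methyl group in one member, a trimethylsiloxy group in the other. C5 lies on neither breaking bond. It stands next to C2, and the double bond at C5 moves from C7 to C2.

What should such a group do to the barrier? The forecaster pictured a saddle point with negative character on O3 and C9 and positive character on C8, C7 and C5. It reasoned that a methyl group would support that positive charge only weakly. It expected the oxygen of the trimethylsiloxy group to conjugate into the allyl system alongside the methoxy group on C7. It thought the reactant would gain little from that oxygen. The forecaster concluded that the trimethylsiloxy member would have the lower barrier. It guessed a figure for the gap as well.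

Energies are given in electronic energy at ωB97M-V/def2-TZVP//B3LYP-D3(BJ)/def2-SVP in the gas phase, unless something else is named, and a barrier is counted from the reactant at its lowest located minimum. The blind forecast that the trimethylsiloxy member would have the lower barrier holds: the barrier in electronic energy above the reactant at its lowest located minimum at ωB97M-V/def2-TZVP//B3LYP-D3(BJ)/def2-SVP in the gas phase for the methyl member, 43.6 kcal/mol, is higher than that for the trimethylsiloxy member, 36.6 kcal/mol. On the size of the gap, the blind forecast of 3.0 kcal/mol for the gap by which the trimethylsiloxy member would lie below the other, both barriers taken in electronic energy above the reactant at its lowest located minimum at ωB97M-V/def2-TZVP//B3LYP-D3(BJ)/def2-SVP in the gas phase, came out 4.0 kcal/mol too small. Set side by side, the barrier in electronic energy above the reactant at its lowest located minimum at ωB97M-V/def2-TZVP//B3LYP-D3(BJ)/def2-SVP in the gas phase of the methyl member lies 7.0 kcal/mol above that of the trimethylsiloxy member.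

What has to be known about the two saddle points? For what comes next, the charges are IAO charges and the bond orders are of Wiberg's kind, in the IAO basis, at B3LYP-D3(BJ)/def2-SVP. Which of C2-C9 and C8-O3 has moved further in each member? At the transition state of the methyl member, C8-O3 is further along than C2-C9. Now the trimethylsiloxy member: C8-O3 is further along than C2-C9 at the transition state of the trimethylsiloxy member. How evenly do the two bonds change? The synchronicity at the transition state of the trimethylsiloxy member, 0.48, is smaller than that at the transition state of the methyl member, 0.60. And where on the path does each saddle point lie? The transition state is central in both members. What of the overall progress of the breaking bonds, and of C8 and C9? The two members are about the same in the mean share of their change in bond order that the two breaking bonds have made, the charge on C8 and the charge on C9, all at the transition state.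

Two atoms remain, O3 and C2. The charge on O3 at the transition state of the methyl member, -0.44 e, is more positive than that at the transition state of the trimethylsiloxy member, -0.47 e. C2 carries -0.31 e on C2 at the transition state of the methyl member and -0.33 e on C2 at the transition state of the trimethylsiloxy member.

Where does the step end? The reaction energy in electronic energy between the separate, relaxed molecules of the two sides at ωB97M-V/def2-TZVP//B3LYP-D3(BJ)/def2-SVP in the gas phase for the trimethylsiloxy member, -3.7 kcal/mol, and that for the methyl member, -2.7 kcal/mol, are about the same. A sceptic asks for a second reading of the barriers: the barrier in electronic energy above the reactant at its lowest located minimum at B3LYP-D3(BJ)/def2-SVP in the gas phase for the methyl member, 37.9 kcal/mol, is higher than that for the trimethylsiloxy member, 30.8 kcal/mol.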